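Trust the drawing and question the rest: `C[Si](C)(C)/C=C(Cl)/[CH:9]=[CH:5]\[CH:7]=[CH:8]/[CH3:6]>>C[Si](C)(C)/C=C(\Cl)[CH2:9]/[CH:5]=[CH:7]\[CH:8]=[CH2:6]`. What does it vouch for? On the left, C6 is a methyl carbon hanging on C8, and H6 is one of its three hydrogens. At the other end of the chain, C9 carries one hydrogen and is bonded to the carbon bearing the chlorine. The next carbon along bears the trimethylsilyl group. Between C6 and C9 stand C8, C7 and C5, with double bonds drawn at C8-C7 and C5-C9. On the right, the former H6 sits on C9, so H6-C9 forms and H6-C6 breaks. C6-C8 rises to a double bond and C7-C5 rises to a double bond, while C8-C7 drops to a single bond and C5-C9 drops to a single bond.

The step drawn here, read from left to right, is a [1,5]-sigmatropic hydrogen shift.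

The forecaster pictured one cyclic transition state with H6 bridging C6 and C9. It reasoned that the path should run as one continuous stage. The forecaster expected the changes at H6-C6 and H6-C9 to be one synchronous event, with H6 roughly midway between the two carbons. The forecaster argued that a saturated C9 would break the conjugation of the chain. That loss should make the step uphill and should raise the barrier somewhat. The transition state should still stand central despite that uphill cost.

Test all of it against the path. The level is B3LYP-D3(BJ)/def2-SVP in the gas phase and the energies are given in electronic energy, unless something else is named; a barrier is counted from the minimum at the reactant end of the path. By bond order is meant the Wiberg bond order in the IAO basis.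

Where does H6 stand between C6 and C9 on the way up? At 10% of the stretch of the path in which the bonds change the electronic energy at B3LYP-D3(BJ)/def2-SVP in the gas phase is 18.1 kcal/mol above the minimum at the reactant end of the path, with H6-C9 at 2.01 Å (bond order 0.06), H6-C6 at 1.11 Å (0.88).

Where on the stretch does the transition state lie? The transition state comes at 52% of the stretch of the path in which the bonds change. And how do H6-C9 and H6-C6 stand there? At 52% of the stretch of the path in which the bonds change the electronic energy at B3LYP-D3(BJ)/def2-SVP in the gas phase is 34.6 kcal/mol above the minimum at the reactant end of the path, with H6-C9 at 1.46 Å (bond order 0.43), H6-C6 at 1.43 Å (0.46).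

What of the position of the transition state, judged by bond order? The blind forecast that the transition state would be central holds: the two forming and breaking bonds have made 49% of their change in bond order at the transition state, on average: by that measure (under 40% early, over 60% late) it is central; where it lies on the way, in per cent of the stretch, is another measure. Do H6-C6 and H6-C9 really keep pace with each other? The blind forecast that the two bonds would change together along the path holds: along the path H6-C6 and H6-C9 change together. Does a closer look at each bond separate them? H6-C6 is half changed at 51% of the stretch of the path in which the bonds change, and H6-C9 is half changed at 53% of that stretch. And the shape of the whole path? The blind forecast that the path would run in one stage holds: along the path the bonds change in one stage.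

How high is the pass that H6 must cross? The calculation gives a barrier in electronic energy above the minimum at the reactant end of the path at ωB97M-V/def2-TZVP//B3LYP-D3(BJ)/def2-SVP in the gas phase that comes to 37.5 kcal/mol. The path itself carries a barrier in electronic energy above the minimum at the reactant end of the path at B3LYP-D3(BJ)/def2-SVP in the gas phase that comes to 34.6 kcal/mol. The blind forecast of 37.0 kcal/mol for the barrier in electronic energy above the minimum at the reactant end of the path at B3LYP-D3(BJ)/def2-SVP in the gas phase lies 2.4 kcal/mol over the calculated value.

Where does H6 stand at the other edge of the stretch? At 98% of the stretch of the path in which the bonds change the electronic energy at B3LYP-D3(BJ)/def2-SVP in the gas phase is 15.3 kcal/mol above the minimum at the reactant end of the path, with H6-C9 at 1.11 Å (bond order 0.86), H6-C6 at 2.04 Å (0.05). The point at 98% of that stretch is not the path's end: its energy stands 11.6 kcal/mol above the minimum at the product end of the path. The step carries a reaction energy of 3.7 kcal/mol in electronic energy between the minima at the two ends of the path at B3LYP-D3(BJ)/def2-SVP in the gas phase.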